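Which bonds form, which break and which change their drawn order, and between which atoms, in the step `FC(F)(F)c1ccc([N+:10](=[CH2:1])[CH-:5]/[CH:7]=[CH:8]\[CH3:3])cc1>>FC(F)(F)c1ccc([N:10]([CH3:1])/[CH:5]=[CH:7]\[CH:8]=[CH2:3])cc1`?

N10, the nitrogen beside the receiving carbon C1, carries a benzene ring with a trifluoromethyl group para to it. No substituent other than hydrogen stands on the carbon chain that runs from N10 through C5 to C3.

The step drawn here, read from left to right, is a [1,6] shift of hydrogen from a methyl group, cis to the dipole on the far carbon of the vinyl group, to the methylene end of a vinyl azomethine ylide, giving an N-methyl-1-aminodiene.

The reactant `[CH2:1]=[N+:10]([CH-:5]/[CH:7]=[CH:8]\[CH3:3])c1ccc(C(F)(F)F)cc1` is drawn with a formal plus charge on N10 and a formal minus charge on C5. Its double bonds outside the benzene ring lie between N10 and C1 and between C7 and C8. C1 holds two hydrogens in this structure, and C3 holds three, one of them H3.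

The product `[CH2:3]=[CH:8]/[CH:7]=[CH:5]\[N:10]([CH3:1])c1ccc(C(F)(F)F)cc1` is drawn with no formal charge on any atom, and N10 is the nitrogen of a tertiary amine. C1 now holds three hydrogens, the former H3 among them, and C3 holds two as a terminal methylene carbon.

H3-C1 forms and H3-C3 breaks. N10-C1 drops to a single bond, and C8-C7 drops to a single bond. C3-C8 rises to a double bond, and C7-C5 rises to a double bond. In the product the double bonds C7-C5 and C3-C8 are linked through the single bond C8-C7, with C5 as the diene carbon bonded to N10.

Everything here is at B3LYP-D3(BJ)/def2-SVP in the gas phase, the geometries and harmonic frequencies too; in this class one molecule becomes another; the two reaction energies told here are taken between the reactant and the product, each at its lowest located minimum, as the product side's energy less the reactant side's.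

The electronic reaction energy of this step, -28.3 kcal/mol, becomes -26.8 kcal/mol with zero-point energy: the correction amounts to +1.5 kcal/mol.

Zero-point energy is what vibrations hold even at absolute zero, and the correction is its change from the reactant side to the product side; no molecule is gained or lost here, so the correction reflects stiffer or softer vibrations, not more or fewer of them.

Over 17,607 computed steps of every class in which one molecule becomes another (up to 26 non-hydrogen atoms), the middle one of the corrections is 0.0 kcal/mol; four in five stay between -0.9 kcal/mol and +1.9 kcal/mol; for any such step of a class not counted here the rule by the count of molecules lets the electronic reaction energy stand as the estimate; margin 1.9 kcal/mol.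

Narrowed to this class (127 counted steps) the median correction is +1.0 kcal/mol and four in five fall between +0.6 kcal/mol and +1.6 kcal/mol; this step lies inside that range.

The class's rule gives a further step's reaction energy with zero-point energy as its electronic reaction energy plus 1.0 kcal/mol, and its margin is 0.6 kcal/mol, and at least four in five of the counted corrections lie that near the median; neither margin says how accurate a reaction energy is at this level: each measures the spread of the correction; 0.6 kcal/mol on a median correction of 1.0 kcal/mol: more than half: what the class adds for a further step is the direction of the correction more than a number.

Worked on this step, the rule by the count of molecules keeps -28.3 kcal/mol; the calculation has -26.8 kcal/mol; the two lie 1.5 kcal/mol apart, inside the count's margin of 1.9 kcal/mol.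

Worked with the class's median, -28.3 kcal/mol plus 1.0 kcal/mol comes to -27.3 kcal/mol, which lies 0.5 kcal/mol from the computed -26.8 kcal/mol, inside the class's margin of 0.6 kcal/mol; the nearer estimate is the class's.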